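`CCC[C@@H:3]1[CH2:7][CH:9]=[N:1]1`

A propyl group and one hydrogen sit on C3, the saturated ring carbon bonded to nitrogen, in `CCC[C@@H:3]1[CH2:7][CH:9]=[N:1]1`. The propyl chain is unbranched and is the one substituent on the ring, and C3 is the one stereocentre of the molecule. The ring has four members: three carbons and one nitrogen. Next to C3 along the ring stands C7, a methylene carbon with two hydrogens and no further group. C7 is bonded in turn to C9, which carries one hydrogen and is joined by a double bond to N1. N1 closes the ring back to C3 and bears neither a hydrogen nor a substituent.

The reaction is a ring opening, `CCC[C@@H:3]1[CH2:7][CH:9]=[N:1]1>>CCC/[CH:3]=[N:1]\[CH:9]=[CH2:7]`. C7-C3 breaks, and no bond forms between atoms that were previously unconnected. In the same step, C7-C9 rises to a double bond, N1-C3 rises to a double bond, and C9-N1 drops to a single bond. The product is `CCC/[CH:3]=[N:1]\[CH:9]=[CH2:7]`, in which the four former ring atoms make up an open chain running C3, N1, C9, C7. Nitrogen now stands inside this chain, with a double bond on one side and a single bond on the other. C7 ends as a terminal methylene group that has kept both of its hydrogens, and C9 has kept its one hydrogen. C3 still carries the propyl group and its hydrogen, but it has ceased to be a stereocentre. The double bond at C3 has a geometry of its own: as drawn, the propyl group on C3 and the vinyl group on N1 stand on the same side, which is the (Z) form.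

This reaction's class has a card, which rests on 44 reactions of our own computing; each is, as drawn, a four-electron ring opening of a 1-azetine, and has a path that joins its two ends; all of them are computed here along the path that forms the new carbon-nitrogen double bond in the (Z) form, and start from a 1-azetine with a group at position 4, the saturated carbon on nitrogen. A barrier counts from the minimum at the reactant end of the path; all energies are electronic, at ωB97M-V/def2-TZVP//B3LYP-D3(BJ)/def2-SVP in the gas phase. From 35.7 kcal/mol to 42.9 kcal/mol run the middle eight tenths of the card's barriers; the median of all is 39.2 kcal/mol. As an estimate for a member left out, the median of the others has a mean absolute error of 1.9 kcal/mol; for 68% of the members it lies within two kcal/mol. Made without this reaction, the estimate is 39.2 kcal/mol. The calculation gives a barrier of 40.0 kcal/mol. Among the card's barriers this one lies inside the span that holds eight of ten. The estimate came out 0.8 kcal/mol too low, a miss smaller than the card's mean error of 1.9 kcal/mol. At the saddle point, C7-C3: between 2.13 Å and 2.17 Å in eight of ten of the card's reactions, 2.16 Å by the card's estimate, 2.16 Å in the calculation. Judged by how far the bond changes have come, the transition state is central.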